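`C/[CH:8]=[CH:4]/[CH:1]=[CH2:2].N#C[C:7]#[C:5]C#N>>C[C@H:8]1[CH:4]=[CH:1][CH2:2][C:7](C#N)=[C:5]1C#N`

`CS(=O)(=O)/[CH:8]=[CH:4]/[CH:1]=[CH2:2].N#C[C:7]#[C:5]C#N>>CS(=O)(=O)[C@H:8]1[CH:4]=[CH:1][CH2:2][C:7](C#N)=[C:5]1C#N`

As drawn, from left to right, either reaction is a Diels-Alder reaction with an alkyne as the dienophile.

The methyl member and the methylsulfonyl member share one alkyne partner: a carbon-carbon triple bond between C7 and C5, with one cyano group on each of these two atoms. They also share a chain of four carbons, in which the terminal methylene carbon C2 is doubly bonded to C1, C1 is singly bonded to C4, and C4 is doubly bonded to C8. In each member two bonds form, C2-C7 and C8-C5, and none breaks as drawn. C1-C4 rises to a double bond, while C2-C1 and C4-C8 each drop to a single bond. C7-C5 goes from a triple bond to a double bond. The one group that differs stands on C8, a terminus of the diene and one end of the new bond C8-C5. It is a methyl group in the methyl member and a methylsulfonyl group, attached through its sulfur atom, in the methylsulfonyl member. Each product is a six-membered carbon ring with two double bonds, C1-C4 and C7-C5, separated on one side by the methylene carbon C2 and on the other by C8. The cyano groups remain on C7 and C5, and C8, drawn as a stereocentre, bears the group that differs.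

The barriers are given at B3LYP-D3(BJ)/def2-SVP, in the gas phase, all of them; no lower barrier is named where the two lie within 1.0 kcal/mol; either member's barrier starts from the separated molecules; both kinds of energy rest on the geometries computed at B3LYP-D3(BJ)/def2-SVP, and the harmonic frequencies are computed there too; for the free energies every molecule counts as an ideal gas at 1 atm and 298.15 K; from two separated molecules a barrier in free energy also counts the free motion that is lost when the two move as one at the saddle point, which the electronic energy leaves out.

In electronic energy the barrier is 8.7 kcal/mol for the methyl member and 15.3 kcal/mol for the methylsulfonyl member; the gap is 6.6 kcal/mol, and the lower barrier is the methyl member's.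

The methyl member comes to a barrier of 21.2 kcal/mol in free energy, the methylsulfonyl member to one of 27.2 kcal/mol: the two lie 6.0 kcal/mol apart, and the methyl member has the lower barrier.

The change from electronic energy to free energy moves the methyl member's barrier by +12.5 kcal/mol and the methylsulfonyl member's by +11.9 kcal/mol; the gap, the methylsulfonyl member's barrier less the methyl member's, goes from +6.6 kcal/mol to +6.0 kcal/mol: a move of 0.6 kcal/mol.

Over 97 counted pairs, made of 133 reactions of this class, a barrier's move has a median size of 12.4 kcal/mol, a gap's move one of 0.3 kcal/mol, and eight of ten gaps move by no more than 0.7 kcal/mol; among the 62 pairs with a called gap in electronic energy the order is the same in free energy for 57, the other way round for none and too close to call for 5; this pair is among those counted.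

As for a further pair of this class, the gap in free energy is usually found within 0.7 kcal/mol of the gap in electronic energy; against a gap's 0.3 kcal/mol, a barrier's own median move is 12.4 kcal/mol: twice as much or more; how true the harmonic treatment is lies outside these numbers.

Worked on this pair: a move of 0.6 kcal/mol, within the allowance of 0.7 kcal/mol; the pair's order holds: the methyl member has the lower barrier in electronic energy and in free energy.

How often such an estimate holds was counted on some computed cases of the class; for further cases it may hold less often.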